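Two bonds have to form in `CCC(=O)[C:8]#[N+:5][S-:3].C[C:1](C)=[N:2]C(F)(F)F>>CCC(=O)[C:8]1=[N:5][S:3][N:2](C(F)(F)F)[C:1]1(C)C`: C8-C1 and S3-N2. No bond breaks outright. C1-N2 drops to a single bond. C8-N5 goes from triple to double. The step drawn here, read from left to right, is a 1,3-dipolar cycloaddition of a nitrile sulfide to an imine. This way round is one of two ways in which these two partners could add; calculation alone does not settle which way such partners take in an experiment. Partner A is `CCC(=O)[C:8]#[N+:5][S-:3]`, which bears S3, N5 and C8, and partner B is `C[C:1](C)=[N:2]C(F)(F)F`, which bears C1 and N2.

Now the groups on the reacting atoms. C8 carries the carbonyl group with its ethyl chain. C1 carries two methyl groups. N2 carries the trifluoromethyl group. S3 is bonded to N5 alone, and it has the formal negative charge, while N5 has the formal positive charge. One new link joins carbon to carbon, the other joins sulfur to nitrogen. The product, `CCC(=O)C1=NSN(C(F)(F)F)C1(C)C`, has a five-membered ring.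

So I have my questions. How long are the new bonds at the saddle point? How far has each one come? Which way does charge run between the partners? How high is the climb, and where does the step end?

I start with geometry. The optimised saddle point has C8-C1 at 2.05 Å and S3-N2 at 2.56 Å at the transition state. The path closes with a C8-C1 distance of 1.55 Å at the product end of the path and an S3-N2 distance of 1.76 Å.

Distances alone leave me short of a measure of progress. By bond order is meant the Wiberg bond order in the IAO basis, by charge the IAO charge, at B3LYP-D3(BJ)/def2-SVP. The transition state carries a C8-C1 bond order of 0.40 at the transition state and an S3-N2 bond order of 0.27. The two drawn multiple bonds show a C8-N5 bond order of 1.99 and a C1-N2 bond order of 1.45. Which of the new bonds has come further? C8-C1 has made 42% of its change in bond order, and S3-N2 has made 29% of its change in bond order. On average the two forming bonds stand at 36% of their change in bond order. Where does that put the saddle point? The transition state is early.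

Next, the charge. Which partner gives it? Partner A has given up 0.13 e of charge at the transition state, and partner B has taken up 0.13 e of charge at the transition state. I check S3, the atom with the formal negative charge. The calculation places S3 with a charge of 0.00 e at the reactant end of the path and S3 with a charge of 0.25 e at the transition state.

What moves as the system crosses the saddle point? I find a single imaginary frequency of 420i cm-1. Of the stretching of the two forming bonds in the imaginary mode, C8-C1 makes up 87%. Is there any intermediate stop on the way? The path has a single stage.

Now the energy. The setting, unless another is named: free energy (low modes after Grimme, 1 M), ωB97M-V/def2-TZVP//B3LYP-D3(BJ)/def2-SVP, the gas phase, with a barrier measured from the separated molecules. The climb comes out as a 28.6 kcal/mol barrier at ωB97M-V/def2-TZVP//B3LYP-D3(BJ)/def2-SVP in the gas phase, in free energy (low modes after Grimme, 1 M), above the separated molecules. Where does the step end? It ends with a reaction energy of -19.7 kcal/mol at ωB97M-V/def2-TZVP//B3LYP-D3(BJ)/def2-SVP in the gas phase, in free energy (low modes after Grimme, 1 M), between the separate, relaxed molecules of the two sides.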